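`C[c:10]1[n:2][n:1][cH:6][n:3][n:11]1.CC[C:4]#[C:7]C>>CC[C:4]1=[C:7](C)[C@@:10]2(C)[N:2]=[N:1][C@@H:6]1[N:3]=[N:11]2`

`C[c:10]1[n:2][n:1][cH:6][n:3][n:11]1.CS[C:4]#[C:7]C>>CS[C:4]1=[C:7](C)[C@:10]2(C)[N:2]=[N:1][C@H:6]1[N:3]=[N:11]2`

As drawn, from left to right, either reaction is a Diels-Alder reaction of an azine with an alkyne.

The azine is the same in the ethyl member and the methylthio member: a tetrazine, a six-membered ring of C10, N2, N1, C6, N3 and N11, with four nitrogens and two carbons. C10 carries a methyl group and C6 carries a hydrogen; these two carbons stand opposite each other in the ring, each flanked by two nitrogens. The partner in each case is an internal alkyne whose triple bond joins C7 and C4, and C7 carries a methyl group in both. Two bonds form in each reaction, C10-C7 and C6-C4, and none breaks as drawn. The triple bond C7-C4 drops to a double bond. In the ring, C10-N2, C10-N11, N1-C6 and N3-C6 drop to single bonds, while N2-N1 and N11-N3 rise to double bonds. The one group that is changed sits on C4: the ethyl member has an ethyl group there, joined through carbon, and the methylthio member has a methylthio group, joined through sulfur. C4 gains a bond, so the changed group stands directly on a reacting atom. Each product is a bicycle with bridgeheads C10 and C6, linked by three two-atom bridges: N2-N1, N11-N3 and C7-C4.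

All barriers here are electronic energies in the gas phase; a barrier means, for both members, the height above the separated molecules; which barrier is the lower is said only for gaps over 1.0 kcal/mol; each structure is the one optimised at B3LYP-D3(BJ)/def2-SVP, whatever the level of its energy. For the ethyl member the barrier at B3LYP-D3(BJ)/def2-SVP is 14.7 kcal/mol, for the methylthio member it is 15.0 kcal/mol: 0.3 kcal/mol apart, and so too close to call. At ωB97M-V/def2-TZVP one finds a barrier of 18.8 kcal/mol for the ethyl member and of 19.9 kcal/mol for the methylthio member: the two lie 1.1 kcal/mol apart, and the ethyl member has the lower barrier. The ethyl member's barrier moves by +4.1 kcal/mol from B3LYP-D3(BJ)/def2-SVP to ωB97M-V/def2-TZVP, the methylthio member's by +4.9 kcal/mol; the methylthio member's barrier less the ethyl member's makes a gap of +0.3 kcal/mol before the change and of +1.1 kcal/mol after, a move of 0.8 kcal/mol. Among 100 counted pairs that 84 reactions of the class form, a gap moves by 0.5 kcal/mol in the median where a barrier moves by 4.1 kcal/mol (sizes alone), and by 1.2 kcal/mol or less in eight pairs of ten; of the 46 pairs whose gap is called at B3LYP-D3(BJ)/def2-SVP, the order at ωB97M-V/def2-TZVP is the same in 39, the reverse in none and too close to call in 7; the class's count takes in this pair too. Turning to a further pair of the class, carry the gap over from B3LYP-D3(BJ)/def2-SVP to ωB97M-V/def2-TZVP unchanged and allow 1.2 kcal/mol, which covers eight cases of ten; a barrier by itself moves by 4.1 kcal/mol in the median, at least twice as far as a gap (0.5 kcal/mol); what is counted is what the change of level does to a pair's gap, not the error of either level. This pair's own move of the gap, 0.8 kcal/mol, lies within the 1.2 kcal/mol that covers eight cases of ten; and an order that cannot be called at B3LYP-D3(BJ)/def2-SVP is called at ωB97M-V/def2-TZVP: the lower barrier is the ethyl member's.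

How often such an estimate holds was counted on some computed cases of the class; for further cases it may hold less often.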